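The bonds that have to be made and broken can all be read from the atom labels in `C[C:5](=O)[CH:1](N)/[C:6](C)=[CH:2]/O>>C[C:5](=O)[C:6]1(C)[CH:2](O)[CH:1]1N`. What is called its class here: steps of two public data sets, computed anew, whose bonds form, break and change in order between the same elements and in the same pattern as this one's. Two bonds have to be made, C1-C2 and C5-C6, and one has to be broken, C1-C5. One molecule goes in and one comes out, with no second partner on either side of the arrow.

The reactant is an open chain with a ketone at one end and an enol at the other. C5 is the ketone carbon: it carries a methyl group and the carbonyl oxygen, and it is bonded to C1. C1 carries one hydrogen and a primary amino group, and it stands between C5 and C6. C6 carries a methyl group and is double-bonded to C2. C2 carries one hydrogen and the enol hydroxyl group.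

C1-C5 breaks, which takes the acetyl group off C1. The new bond C5-C6 puts that group on the neighbouring carbon. C6-C2 drops to a single bond. C1-C2 forms, and this closes a three-membered carbon ring, so the product is a cyclopropane built from C1, C2 and C6, which stay bonded to each other. C6 is now a ring carbon with a methyl group and the intact acetyl group, C2 a ring carbon with its hydroxyl group, and C1 a ring carbon with its amino group. At the saddle point the reacting atoms form a ring of four atoms.

Counted from the minimum at the reactant end of the path: electronic energies, gas phase, geometries from B3LYP-D3(BJ)/def2-SVP throughout. This step's barrier reads 74.5 kcal/mol at M06-2X/def2-TZVP and 75.1 kcal/mol at ωB97M-V/def2-TZVP, a move by +0.6 kcal/mol. The 256 steps of its class computed alike show +0.8 kcal/mol in the median for that change, eight of ten between -0.4 kcal/mol and +2.1 kcal/mol: this step lies inside that span. A next step of this class computed alike: its barrier at M06-2X/def2-TZVP plus the class's median, give or take 1.3 kcal/mol, is what to expect at ωB97M-V/def2-TZVP: it held in eight of ten or more of these steps. For this step the sum is 75.3 kcal/mol and the barrier at ωB97M-V/def2-TZVP 75.1 kcal/mol: 0.2 kcal/mol apart, within the allowance; without the median added the miss is 0.6 kcal/mol; this step is one of the 256 steps counted.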